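Two bonds form in the reaction `FC(F)(F)c1cccc([C:2]#[N+:1][CH2-:9])c1.N#CC[N:4]=[CH2:6]>>N#CC[N:4]1[CH2:9][N:1]=[C:2](c2cccc(C(F)(F)F)c2)[CH2:6]1`: C2-C6 and C9-N4. No bond breaks outright, N1-C2 drops from a triple to a double bond, and C6-N4 drops to a single bond. The step drawn here, read from left to right, is a 1,3-dipolar cycloaddition of a nitrile ylide to an imine. In the ylide `[CH2-:9][N+:1]#[C:2]c1cccc(C(F)(F)F)c1`, N1 bears the formal positive charge and C9 the formal negative charge, while C2 carries the aryl ring with its trifluoromethyl group. In the imine `[CH2:6]=[N:4]CC#N`, C6 is the methylene end and N4 bears the cyanomethyl group. The product `N#CCN1CN=C(c2cccc(C(F)(F)F)c2)C1` contains a five-membered ring. How high is the barrier on the way to this ring? Which kind of energy stands behind that height, and from which point of the path is it counted?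

The convention comes first: unless something else is named, an energy here is an electronic energy at ωB97M-V/def2-TZVP on geometries from B3LYP-D3(BJ)/def2-SVP in the gas phase and a barrier is counted from the separated molecules. On this footing the step has a barrier of 2.3 kcal/mol in electronic energy above the separated molecules at ωB97M-V/def2-TZVP//B3LYP-D3(BJ)/def2-SVP in the gas phase. Zero-point energy is the vibrational energy that a molecule retains even in its lowest state. With this term the step has a barrier of 3.6 kcal/mol in electronic energy with zero-point energy above the separated molecules at ωB97M-V/def2-TZVP//B3LYP-D3(BJ)/def2-SVP in the gas phase. Enthalpy comes next, with a barrier of 3.1 kcal/mol in enthalpy above the separated molecules at ωB97M-V/def2-TZVP//B3LYP-D3(BJ)/def2-SVP in the gas phase. Moving on to free energy, the step shows a barrier of 16.1 kcal/mol in free energy (harmonic, 1 atm) above the separated molecules at ωB97M-V/def2-TZVP//B3LYP-D3(BJ)/def2-SVP in the gas phase. The treatment of the low modes is the next change, and it brings a barrier of 17.4 kcal/mol in free energy (low modes after Grimme, 1 atm) above the separated molecules at ωB97M-V/def2-TZVP//B3LYP-D3(BJ)/def2-SVP in the gas phase. The standard state remains, and the harmonic treatment now has a barrier of 14.2 kcal/mol in free energy (harmonic, 1 M) above the separated molecules at ωB97M-V/def2-TZVP//B3LYP-D3(BJ)/def2-SVP in the gas phase. The low-mode treatment at that standard state has a barrier of 15.5 kcal/mol in free energy (low modes after Grimme, 1 M) above the separated molecules at ωB97M-V/def2-TZVP//B3LYP-D3(BJ)/def2-SVP in the gas phase.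

What happens when the count begins elsewhere? The two partners also meet in a complex, a minimum at the reactant end of the path. From this complex the step has a barrier of 8.6 kcal/mol in electronic energy above the complex of the two partners at ωB97M-V/def2-TZVP//B3LYP-D3(BJ)/def2-SVP in the gas phase. Zero-point energy included, the same start gives a barrier of 9.1 kcal/mol in electronic energy with zero-point energy above the complex of the two partners at ωB97M-V/def2-TZVP//B3LYP-D3(BJ)/def2-SVP in the gas phase. Enthalpy from the complex brings a barrier of 8.1 kcal/mol in enthalpy above the complex of the two partners at ωB97M-V/def2-TZVP//B3LYP-D3(BJ)/def2-SVP in the gas phase. For free energy, the step from the complex has a barrier of 10.7 kcal/mol in free energy (harmonic, 1 atm) above the complex of the two partners at ωB97M-V/def2-TZVP//B3LYP-D3(BJ)/def2-SVP in the gas phase. The low-mode treatment gives a barrier of 10.2 kcal/mol in free energy (low modes after Grimme, 1 atm) above the complex of the two partners at ωB97M-V/def2-TZVP//B3LYP-D3(BJ)/def2-SVP in the gas phase. How far apart do the two zeros lie? Counted from the complex of the two partners the barrier in electronic energy at B3LYP-D3(BJ)/def2-SVP in the gas phase is 8.4 kcal/mol higher than counted from the separated molecules. One caution: in a basis of this size each partner borrows the other's basis functions once the two are close, which lowers the complex and the transition state by a few kcal/mol against the separated molecules (basis-set superposition).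

Where does the step lead? The path ends with a reaction energy that comes to -58.1 kcal/mol in electronic energy between the minima at the two ends of the path at B3LYP-D3(BJ)/def2-SVP in the gas phase. The same path ends with a reaction energy that comes to -64.5 kcal/mol in electronic energy between the minima at the two ends of the path at ωB97M-V/def2-TZVP//B3LYP-D3(BJ)/def2-SVP in the gas phase.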